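`COC[N:7]=[N+:8]=[N-:6].CN(C)/[CH:5]=[CH:9]/C#N`

The ring to keep in view: at the saddle point the reacting atoms form a ring of five, the three nitrogens N7, N8 and N6 plus the two carbons C5 and C9. Here is the step with its labels: `COC[N:7]=[N+:8]=[N-:6].CN(C)/[CH:5]=[CH:9]/C#N>>COC[N:7]1[N:8]=[N:6][C@@H:9](C#N)[C@@H:5]1N(C)C`.

Reading the left side: N7 carries the methoxymethyl group, N8 is the middle nitrogen with the formal plus charge, and N6 is the end nitrogen with the formal minus charge. In the other molecule C5 carries the dimethylamino group, C9 carries the cyano group, and the two carbons share a double bond. On the right, N7 is bonded to C5 and N6 is bonded to C9. So two bonds form, N7-C5 and N6-C9. C5-C9 drops to a single bond, and N7-N8 drops to a single bond as well.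

The step drawn here, read from left to right, is a 1,3-dipolar cycloaddition of an azide to an alkene.

The saddle point and the minima on both sides were optimised at B3LYP-D3(BJ)/def2-SVP. Every other level in these notes is a single point on those structures. Open questions for this one saddle point: what does a change of level do to the barrier, and how high is the barrier at each level? And what becomes of the reaction energy? Convention for these notes: energies are given in electronic energy at B3LYP-D3(BJ)/def2-SVP in the gas phase and a barrier is counted from the separated molecules, unless something else is named.

Shifts come first. Start with the level that differs from the geometry's own by its basis set alone. Going from B3LYP-D3(BJ)/def2-SVP to B3LYP-D3(BJ)/6-31G(d)//B3LYP-D3(BJ)/def2-SVP, in electronic energy in the gas phase, lowers the barrier, counted from the separated molecules, by 1.9 kcal/mol. Next, the two levels whose names share a basis set. Going from B3LYP-D3(BJ)/def2-SVP to M06-2X/6-311+G(d,p)//B3LYP-D3(BJ)/def2-SVP, in electronic energy in the gas phase, raises the barrier, counted from the separated molecules, by 4.0 kcal/mol. For the second of that pair, going from B3LYP-D3(BJ)/def2-SVP to ωB97X-D/6-311+G(d,p)//B3LYP-D3(BJ)/def2-SVP, in electronic energy in the gas phase, raises the barrier, counted from the separated molecules, by 4.1 kcal/mol.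

Now the barriers themselves, with the levels in the same order. The calculation gives a 14.6 kcal/mol barrier in electronic energy above the separated molecules at B3LYP-D3(BJ)/def2-SVP in the gas phase. For the other basis set the saddle point has a 12.7 kcal/mol barrier in electronic energy above the separated molecules at B3LYP-D3(BJ)/6-31G(d)//B3LYP-D3(BJ)/def2-SVP in the gas phase. The first of the pair gives an 18.6 kcal/mol barrier in electronic energy above the separated molecules at M06-2X/6-311+G(d,p)//B3LYP-D3(BJ)/def2-SVP in the gas phase. The second of the pair gives an 18.7 kcal/mol barrier in electronic energy above the separated molecules at ωB97X-D/6-311+G(d,p)//B3LYP-D3(BJ)/def2-SVP in the gas phase.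

Last question, the two ends of the step: the separated azide and alkene on one side, the ring product `COCN1N=N[C@@H](C#N)[C@@H]1N(C)C` on the other. The geometry's own level comes out with a reaction energy of -15.6 kcal/mol in electronic energy between the separate, relaxed molecules of the two sides at B3LYP-D3(BJ)/def2-SVP in the gas phase. The other basis set yields a reaction energy of -17.6 kcal/mol in electronic energy between the separate, relaxed molecules of the two sides at B3LYP-D3(BJ)/6-31G(d)//B3LYP-D3(BJ)/def2-SVP in the gas phase. The first of the pair brings a reaction energy of -20.8 kcal/mol in electronic energy between the separate, relaxed molecules of the two sides at M06-2X/6-311+G(d,p)//B3LYP-D3(BJ)/def2-SVP in the gas phase. The second of the pair brings a reaction energy of -20.3 kcal/mol in electronic energy between the separate, relaxed molecules of the two sides at ωB97X-D/6-311+G(d,p)//B3LYP-D3(BJ)/def2-SVP in the gas phase.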